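`FC(F)(F)/[C:2]([CH:8]=[CH2:6])=[CH:5]/[CH:11]=[CH:3]\[CH3:9]>>FC(F)(F)[C:2](=[CH:8]/[CH3:6])/[CH:5]=[CH:11]\[CH:3]=[CH2:9]`

`Oc1ccc(/[C:2]([CH:8]=[CH2:6])=[CH:5]/[CH:11]=[CH:3]\[CH3:9])cc1>>Oc1ccc([C:2](=[CH:8]/[CH3:6])/[CH:5]=[CH:11]\[CH:3]=[CH2:9])cc1`

The two reactions shown share their class: either one, taken from left to right as drawn, is a [1,7]-sigmatropic hydrogen shift.

Both reactions share one chain of seven carbon atoms, running through C6, C8, C2, C5, C11, C3 and C9, and the same bond changes on it. On the left-hand side of the trifluoromethyl member and of the 4-hydroxyphenyl member stands a triene with a methylene end at C6 and a methyl end at C9, which holds H9. On the right-hand side stands an isomeric triene with its methyl end at C6, which holds the former H9, and its methylene end at C9. Between the two sides, H9-C6 forms and H9-C9 breaks. C9-C3, C11-C5 and C2-C8 each rises to a double bond; C3-C11, C5-C2 and C8-C6 each drops to a single bond. One group is changed: a trifluoromethyl group in the trifluoromethyl member, a 4-hydroxyphenyl group in the 4-hydroxyphenyl member. On both sides of each reaction that group stands on C2, an atom whose bonds change, two chain bonds from C6 and four from C9. The trifluoromethyl group is joined to C2 through its carbon, which bears three fluorine atoms. The 4-hydroxyphenyl group is joined to C2 through a ring carbon, with the hydroxyl group para to that carbon.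

The structures of reactants and products were optimised once, at B3LYP-D3(BJ)/def2-SVP, and both levels use them; the reaction energies compared are electronic ones, for the gas phase; both reaction energies are defined alike: the difference between the reactant and the product, each at its lowest located minimum, with the left-hand side subtracted; a difference of 1.0 kcal/mol or less is too close to call; above that, the lower reaction energy is the more negative or less positive one.

The trifluoromethyl member has a reaction energy of 1.2 kcal/mol at B3LYP-D3(BJ)/def2-SVP, the 4-hydroxyphenyl member one of 1.6 kcal/mol: too close to call, the difference being 0.4 kcal/mol.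

Taken at ωB97M-V/def2-TZVP, the reaction energy is -0.8 kcal/mol in the trifluoromethyl member's case and 1.0 kcal/mol in the 4-hydroxyphenyl member's: the trifluoromethyl member is lower in reaction energy by 1.8 kcal/mol.

Run the 4-hydroxyphenyl member's reaction forwards and the trifluoromethyl member's backwards, on paper: the energy of that exchange is the 4-hydroxyphenyl member's reaction energy less the trifluoromethyl member's.

Putting ωB97M-V/def2-TZVP in place of B3LYP-D3(BJ)/def2-SVP shifts the trifluoromethyl member's reaction energy by -2.0 kcal/mol and the 4-hydroxyphenyl member's by -0.6 kcal/mol; the difference between the two changes by 1.4 kcal/mol, from +0.4 kcal/mol to +1.8 kcal/mol.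

From 66 reactions of this class 164 pairs were formed and counted: a reaction energy shifts by 0.7 kcal/mol in the median, a difference by 1.2 kcal/mol (sizes only); eight in ten differences change by 2.3 kcal/mol at most; a lower member is named at B3LYP-D3(BJ)/def2-SVP in 96 pairs; at ωB97M-V/def2-TZVP that member stays lower in 80, gives way in none, and the call is too close in 16; this pair is one of the pairs counted for the class.

Looking ahead to the next pair of this class, the difference at ωB97M-V/def2-TZVP can be put equal to the one at B3LYP-D3(BJ)/def2-SVP, a rule that is off by 2.3 kcal/mol or less eight times out of ten; the lower member stays the lower in 80 of 96 pairs that can be ranked; here the difference is no steadier than a single reaction energy, whose median shift is 0.7 kcal/mol against 1.2 kcal/mol; the 2.3 kcal/mol reflects how the differences scatter, not how accurate either level is.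

Held against that rule, this pair's difference changes by 1.4 kcal/mol, within the rule's 2.3 kcal/mol; at B3LYP-D3(BJ)/def2-SVP no lower member can be named, while at ωB97M-V/def2-TZVP the trifluoromethyl member lies lower.

How often such an estimate holds was counted on some computed cases of the class; for further cases it may hold less often.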